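`N[C:6](N)=[N+:5]=[CH-:7].C[CH3:3]`

Bonds C3-C7, C6-H3 and C3-H3 are the ones at issue in `N[C:6](N)=[N+:5]=[CH-:7].C[CH3:3]>>C[CH2:3]/[CH:7]=[N:5]\[CH:6](N)N`. In this step a carbon-carbon bond forms, a carbon-hydrogen bond forms, a carbon-hydrogen bond breaks and a carbon-nitrogen double bond becomes a single bond; the steps of its class, steps that start from two molecules, taken from a public data set and computed anew, all share this pattern of bonds between the same elements. Of a structure only the changing bonds, and which of them have an atom in common, decide on membership; 10 non-hydrogen atoms is the largest member's size. One reactant, `[CH-:7]=[N+:5]=[C:6](N)N`, has at its core a chain of three atoms, C7, N5 and C6, with N5 doubly bonded to both neighbours. As drawn, N5 carries a formal positive charge and C7 a formal negative charge. C7 bears one hydrogen, and C6 bears two amino groups. The other reactant, `C[CH3:3]`, is ethane: C3 is one of its two carbons, its partner is a methyl group, and H3 is one of the three hydrogens on C3. In this step C3-H3 breaks and H3 ends up on C6, where C6-H3 forms; C3-C7 forms, and C6-N5 drops to a single bond. The product, `C[CH2:3]/[CH:7]=[N:5]\[CH:6](N)N`, carries no formal charges. C7 now bears an ethyl group and one hydrogen, C3 bears two hydrogens, and C6 bears the former H3, two amino groups and a single bond to N5. The one double bond of the chain joins C7 and N5, and C3 and C6 stand on the same side of it as drawn. Geometries from B3LYP-D3(BJ)/def2-SVP; on them electronic energies in the gas phase, barriers from the separated molecules. Between M06-2X/def2-TZVP and ωB97M-V/def2-TZVP this step's barrier moves by -1.3 kcal/mol: from 45.9 kcal/mol to 44.6 kcal/mol. That move has a median of -1.2 kcal/mol in its class (78 steps computed alike) and runs from -1.8 kcal/mol to -0.5 kcal/mol in eight of ten: this step lies inside that span. The rule to carry over to a next step of this class computed alike: barrier at M06-2X/def2-TZVP plus the class's median gives the barrier at ωB97M-V/def2-TZVP, within 0.7 kcal/mol for eight of ten or more of the steps counted. Left as it stands, this step's 45.9 kcal/mol at M06-2X/def2-TZVP lies 1.3 kcal/mol from its barrier at ωB97M-V/def2-TZVP; once the median is added the distance is 0.1 kcal/mol (the sum: 44.7 kcal/mol): within the allowance. This step belongs to the 78 steps counted.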